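`[H]/[O+]=[C-:6]\[N:2]=[C:1](C)C.[H][H]`

Question: given only the drawn structures, how does dihydrogen add across the two carbon ends of the carbon-nitrogen-carbon unit, what does the transition state look like, and how high is the barrier?

The forecaster thought at once of an addition in which both new bonds to hydrogen are made in a single event. The forecaster pictured the three-atom unit as a dipole whose negative charge could also be placed on C1, the carbon with the two methyl groups. In the forecaster's view C1 should act as a carbanion-like centre that pushes electron density into the antibonding orbital of dihydrogen. The forecaster judged the starting molecule to be high in energy and the product to be an uncharged, closed-shell molecule, so that a strong driving force was expected. The forecaster reasoned that such a driving force should put the transition state early. The bond between the two hydrogen atoms was expected to be stretched only somewhat beyond its resting length, and the new bond from C1 to hydrogen was expected to be still long. The forecaster argued that dihydrogen should be a reluctant partner, since it thought the bonding electrons tightly bound and the antibonding orbital high in energy. It reasoned that the barrier should therefore be of middling height.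

Now the structures as drawn. To fix the names, partner A is `[H]/[O+]=[C-:6]\[N:2]=[C:1](C)C`, which bears C1, N2 and C6, and partner B is `[H][H]`, which bears Ha and Hb. The carbon C6 carries a formal negative charge and is bonded to a positively charged oxygen that bears a hydrogen; N2 lies between C6 and C1. In the product, C1 has acquired Ha and C6 has acquired Hb, and the formal charges are gone. Two bonds form, C1-Ha and C6-Hb, and one bond breaks, Ha-Hb.

The geometry of the saddle point comes next, beginning with the bond inside partner B. In the optimised structures one finds Ha-Hb at 0.76 Å at the reactant end of the path and Ha-Hb at 0.89 Å at the transition state. The forecast of 0.95 Å for Ha-Hb is 0.06 Å longer than the calculated value and counts as a hit. At the methyl-bearing carbon the saddle point shows C1-Ha at 1.87 Å, against C1-Ha at 1.11 Å at the product end of the path. Concerning this distance, the blind forecast of 1.50 Å for C1-Ha at the transition state is 0.37 Å shorter than the calculated value. For the two carbon-hydrogen contacts side by side, C1-Ha at the transition state, 1.87 Å, is longer than C6-Hb, 1.70 Å. The stationary point has a single imaginary frequency of 683i cm-1.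

How far have the bonds come at this point? A word on definitions: the charges are IAO charges and the bond orders are of Wiberg's kind, in the IAO basis, at B3LYP-D3(BJ)/def2-SVP. Bond by bond, Ha-Hb has made 31% of its change in bond order at the transition state, and C6-Hb has made 29% of its change in bond order. For the remaining bond, C1-Ha has made 23% of its change in bond order. Over the whole set, on average the three forming and breaking bonds stand at 28% of their change in bond order. On the place of the saddle point along the path, the blind forecast that the transition state would be early holds: the transition state is early.

The last question is the height of the climb and what lies beyond it. As a convention, unless something else is named, an energy here is an electronic energy at ωB97M-V/def2-TZVP on geometries from B3LYP-D3(BJ)/def2-SVP in the gas phase, and a barrier is counted from the complex of the two partners. Across the whole step the calculation yields a reaction energy of -67.2 kcal/mol in electronic energy between the minima at the two ends of the path at ωB97M-V/def2-TZVP//B3LYP-D3(BJ)/def2-SVP in the gas phase. The cost of reaching the saddle point can be divided between the partners: the 18.2 kcal/mol of electronic energy to distort partner A, the 5.0 kcal/mol of electronic energy to distort partner B and the electronic interaction energy of -13.0 kcal/mol between them add up to the barrier of 10.2 kcal/mol in electronic energy above the separated molecules at B3LYP-D3(BJ)/def2-SVP in the gas phase. From the complex, the computed climb is a barrier of 15.1 kcal/mol in electronic energy above the complex of the two partners at ωB97M-V/def2-TZVP//B3LYP-D3(BJ)/def2-SVP in the gas phase. Set against that value, the blind forecast of 22.0 kcal/mol for the barrier in electronic energy above the complex of the two partners at ωB97M-V/def2-TZVP//B3LYP-D3(BJ)/def2-SVP in the gas phase lies 6.9 kcal/mol over the calculated value.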